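In `O=[N+]([O-])c1cccc([C:3]([C:7]2=[C:9]([CH3:5])CCC2)=[O:4])c1>>O=[N+]([O-])c1cccc(/[C:3](=[C:7]2\CCC[C:9]2=[CH2:5])[OH:4])c1`, the bonds to be made and broken are H5-O4, which forms, and H5-C5, which breaks. The step drawn here, read from left to right, is a [1,5] sigmatropic shift of hydrogen from a methyl group, cis to the carbonyl group, to the oxygen of an enone or enal, giving a dienol. The reactant `[CH3:5][C:9]1=[C:7]([C:3](=[O:4])c2cccc([N+](=O)[O-])c2)CCC1` is built on a cyclopentene: a ring of five carbons that holds the double bond C9-C7 and three methylene groups. C7 carries the acyl group, whose carbonyl carbon C3 is double-bonded to O4 and joined to a phenyl ring with a nitro group meta to C3. C9 carries the methyl carbon C5, and H5 is one of the three hydrogens on C5. O4 carries no hydrogen in the reactant. The atoms C5, C9, C7, C3 and O4 form an unbranched chain of five, with H5 leaving one end and arriving at the other. Along this chain, C5-C9 rises to a double bond, C9-C7 drops to a single bond, C7-C3 rises to a double bond and C3-O4 drops to a single bond. In the product `[CH2:5]=[C:9]1CCC/[C:7]1=[C:3](/[OH:4])c1cccc([N+](=O)[O-])c1`, C3 bears a hydroxyl group and the aryl ring, C5 is a terminal methylene carbon with two hydrogens, and the two new double bonds stand outside the ring, on the neighbouring ring carbons C7 and C9. Electronic energies in the gas phase, barriers from the reactant at its lowest located minimum; both levels on geometries from B3LYP-D3(BJ)/def2-SVP. At B3LYP/def2-SVP this step's barrier is 27.8 kcal/mol, at B3LYP-D3(BJ)/def2-SVP 28.3 kcal/mol: a move by +0.5 kcal/mol. Computed alike, 225 steps of its class show a median move of -0.3 kcal/mol; between -0.6 kcal/mol and +0.2 kcal/mol fall eight of ten moves: this step lies over the upper end of that span. The class's median move, -0.3 kcal/mol, is slight, and the allowance is what counts; take what B3LYP/def2-SVP gives for the barrier of a next step computed alike, add the class's median, and the result estimates the B3LYP-D3(BJ)/def2-SVP barrier within an allowance of 0.5 kcal/mol: the sum lay that near in eight of ten or more of the steps counted. 0.5 kcal/mol is this step's miss with nothing added, 0.8 kcal/mol its miss with the median added (27.8 kcal/mol gives 27.5 kcal/mol, against 28.3 kcal/mol at B3LYP-D3(BJ)/def2-SVP); the second is outside the allowance; for this one step adding the median widens the miss. This step belongs to the 225 steps counted.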